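`CC(=O)c1ccc([C:1]#[N+:3][CH2-:9])cc1.c1coc([C:7]#[N:6])n1`

A para-acetylphenyl group sits on C1 of one reacting molecule, and an oxazole ring sits on C7 of the other: `CC(=O)c1ccc([C:1]#[N+:3][CH2-:9])cc1.c1coc([C:7]#[N:6])n1>>CC(=O)c1ccc([C:1]2=[N:3][CH2:9][N:6]=[C:7]2c2ncco2)cc1`. The step drawn here, read from left to right, is a 1,3-dipolar cycloaddition of a nitrile ylide to a cyano group.

The ylide, `CC(=O)c1ccc([C:1]#[N+:3][CH2-:9])cc1`, carries its formal charges on neighbouring atoms: a positive charge on N3 and a negative charge on C9, a methylene end with two hydrogens. N3 is joined to C1 by a triple bond and to C9 by a single bond. C1 has one further neighbour, a carbon of the benzene ring, and the acetyl group stands para to that carbon.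

The second molecule, `c1coc([C:7]#[N:6])n1`, has no formal charges. Its C7 is joined to N6 by a triple bond and to the carbon of the oxazole ring that lies between the ring oxygen and the ring nitrogen.

The two molecules become one, `CC(=O)c1ccc([C:1]2=[N:3][CH2:9][N:6]=[C:7]2c2ncco2)cc1`, and the formal charges of the ylide are absent from it. Two bonds are new: C1-C7 forms between the two carbons that carry the ring substituents, and C9-N6 forms between the methylene end and the cyano nitrogen. The drawing shows no bond broken outright. C7-N6 is drawn triple on the left and double on the right, and the triple bond at C1 of the ylide is likewise drawn double in the product.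

The new ring of the product has five atoms, two of them nitrogen. In it, C9 stands between N3 and N6, while C1 and C7 are neighbours, each doubly bonded to a ring nitrogen.

All energies are electronic energies in the gas phase; the two levels differ in how the energy is computed, not in the structures: the geometries are those of B3LYP-D3(BJ)/def2-SVP; reaction energies are differences between the separate, relaxed molecules of the two sides. From M06-2X/def2-TZVP to ωB97M-V/def2-TZVP this step's reaction energy goes from -64.0 kcal/mol to -68.3 kcal/mol; that is a shift of -4.3 kcal/mol. Within the class, over 54 counted steps, the shift has a median of -4.0 kcal/mol, eight of ten from -4.6 kcal/mol to -3.4 kcal/mol; this step, one of those counted, lies inside that span. For a further step in this class, take 4.0 kcal/mol off the value at M06-2X/def2-TZVP, and the result estimates that step's reaction energy at ωB97M-V/def2-TZVP, usually to within 0.6 kcal/mol, that span's farthest reach from its median; that margin is on the change of level alone. This step by the rule: -64.0 kcal/mol less 4.0 kcal/mol comes to -68.0 kcal/mol; at ωB97M-V/def2-TZVP the calculation gives -68.3 kcal/mol; the two values lie 0.3 kcal/mol apart, inside the margin; without the median shift the two values lie 4.3 kcal/mol apart.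

How often such an estimate holds was counted on some computed cases of the class; for further cases it may hold less often.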